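`O=C(C(F)(F)F)[C:6]1=[CH:1][CH2:4][CH2:2]1>>O=C(C(F)(F)F)[C:6]([CH:1]=[CH2:4])=[CH2:2]`

`Fc1c(F)c(F)c([C:6]2=[CH:1][CH2:4][CH2:2]2)c(F)c1F>>Fc1c(F)c(F)c([C:6]([CH:1]=[CH2:4])=[CH2:2])c(F)c1F`

The two reactions shown share their class: either one, taken from left to right as drawn, is an electrocyclic ring opening of a cyclobutene.

Both left-hand sides hold the same four-membered carbon ring, closed by C6, C1, C4 and C2, with the ring's double bond between C6 and C1. Both right-hand sides hold an open chain of these four carbons, in the order C2, C6, C1, C4. The change in the bonds is the same for the two reactions. C4-C2 breaks, and the ring opens there. C1-C6 drops to a single bond. C4-C1 rises to a double bond, and C6-C2 rises to a double bond. The one group that differs is the substituent on C6. In the trifluoroacetyl member, C6 is bonded to a carbonyl carbon that bears a doubly bonded oxygen and a trifluoromethyl group. In the pentafluorophenyl member, C6 is bonded to one carbon of a six-membered benzene ring whose other five carbons each bear a fluorine. On both sides of each reaction the group stands directly on C6, an atom whose bonds change: a ring atom on the left, an inner atom of the chain on the right. Of the two atoms of C4-C2, C2 is bonded to C6 on the left, and C4 is attached to C6 through C1.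

What is compared throughout is the electronic reaction energy at B3LYP-D3(BJ)/def2-SVP; lower means further towards the negative; at 1.0 kcal/mol or less apart, two reaction energies are too close to call; for both members the reaction energy is taken between the reactant and the product, each at its lowest located minimum, right-hand side less left-hand side; in the solvent model no structure is relaxed again: reactants and products stand as optimised in the gas phase. In the gas phase the trifluoroacetyl member shows a reaction energy of -4.3 kcal/mol, the pentafluorophenyl member one of -4.7 kcal/mol, 0.4 kcal/mol from each other: no lower member is named. In a conductor-like polarizable continuum model of acetonitrile, -3.9 kcal/mol is computed as the reaction energy of the trifluoroacetyl member, -6.0 kcal/mol as that of the pentafluorophenyl member: the pentafluorophenyl member is lower in reaction energy by 2.1 kcal/mol. Subtracting the trifluoroacetyl member's reaction energy from the pentafluorophenyl member's gives the energy of a formal exchange: the pentafluorophenyl member's reaction forwards, the trifluoroacetyl member's backwards. The trifluoroacetyl member's reaction energy shifts by +0.4 kcal/mol between the gas phase and the conductor-like model of acetonitrile; the pentafluorophenyl member's shifts by -1.3 kcal/mol; the difference reads -0.4 kcal/mol in the gas phase and -2.1 kcal/mol in the conductor-like model of acetonitrile and so changes by 1.7 kcal/mol. From 120 reactions of this class 177 pairs were formed and counted: signs aside, the median is 0.6 kcal/mol for a reaction energy's shift and 0.3 kcal/mol for a difference's change, and 0.7 kcal/mol bounds the change in eight pairs out of ten; of 114 pairs with a lower member in the gas phase, that member is still the lower in the conductor-like model of acetonitrile in 107, the other one in none, and the call is too close in 7; this pair is one of the pairs counted for the class. For a pair of the class that was not counted, the difference in the conductor-like model of acetonitrile can be put equal to the one in the gas phase, a rule that is off by 0.7 kcal/mol or less eight times out of ten; the lower member stays the lower in 107 of 114 pairs that can be ranked; a difference changes by 0.3 kcal/mol in the median, a reaction energy on its own shifts by 0.6 kcal/mol: at least twice as much; agreement between the two settings is counted; the accuracy of the continuum model is a separate matter. This pair: a change of 1.7 kcal/mol in the difference, outside the 0.7 kcal/mol that covers eight pairs in ten; and a ranking is possible in the conductor-like model of acetonitrile (the pentafluorophenyl member lower) but not in the gas phase.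

How often such an estimate holds was counted on some computed cases of the class; for further cases it may hold less often.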